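`CC[C:2]#[N+:6][C-:1](C)C.CN(C)[C:8]#[N:7]`

Bonds to make: C2-C8 and C1-N7, in `CC[C:2]#[N+:6][C-:1](C)C.CN(C)[C:8]#[N:7]>>CC[C:2]1=[N:6][C:1](C)(C)[N:7]=[C:8]1N(C)C`. Nothing breaks as drawn. Two bonds form, and neither reactant has a ring, so the step goes from no ring to one. Reading the left side: C2 carries the ethyl group, C1 carries two methyl groups, and N6 stands between them with the formal plus charge, while the formal minus charge is on C1. In the second molecule, C8 carries the dimethylamino group and N7 is the terminal nitrogen. C8-N7 is drawn triple there and double in the product, and C2-N6 in the first molecule likewise goes from triple to double. The three-atom chain C2, N6, C1 offers its two ends to the two atoms of the cyano group: C2 pairs with C8, C1 pairs with N7. The product is a five-membered ring of C2, N6, C1, N7 and C8, with the dimethylamino group on C8 and both methyl groups on C1.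

As drawn, from left to right, this step is a 1,3-dipolar cycloaddition of a nitrile ylide to a cyano group.

The saddle point and the minima on both sides were optimised at B3LYP-D3(BJ)/def2-SVP, and each other level in these notes is a single point on those structures. Open questions: how high is the barrier for closing this ring, how much energy separates the two sides, and how far do those two numbers differ from level to level? Reminder for later: each number belongs to its level, so I keep them attached.

Here the level is B3LYP-D3(BJ)/def2-SVP in the gas phase, energies are told in electronic energy and a barrier is measured from the separated molecules, save where something else is named.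

Start with the level of the geometry, where the calculation gives a barrier that comes to 3.2 kcal/mol above the separated molecules, in electronic energy at B3LYP-D3(BJ)/def2-SVP in the gas phase. For the step as a whole there is a reaction energy that comes to -69.2 kcal/mol between the separate, relaxed molecules of the two sides, in electronic energy at B3LYP-D3(BJ)/def2-SVP in the gas phase.

Now keep the basis set and take the dispersion term away. This single point has a barrier that comes to 11.2 kcal/mol above the separated molecules, in electronic energy at B3LYP/def2-SVP//B3LYP-D3(BJ)/def2-SVP in the gas phase. Its counterpart for the whole step is a reaction energy that comes to -61.1 kcal/mol between the separate, relaxed molecules of the two sides, in electronic energy at B3LYP/def2-SVP//B3LYP-D3(BJ)/def2-SVP in the gas phase. At B3LYP-D3(BJ)/def2-SVP, in electronic energy, the D3(BJ) dispersion term lowers the barrier, counted from the separated molecules, by 8.0 kcal/mol.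

Two levels remain, each with its own functional and its own basis set. Next comes a barrier that comes to 4.2 kcal/mol above the separated molecules, in electronic energy at M06-2X/6-311+G(d,p)//B3LYP-D3(BJ)/def2-SVP in the gas phase. For the whole step, the same single points carry a reaction energy that comes to -70.7 kcal/mol between the separate, relaxed molecules of the two sides, in electronic energy at M06-2X/6-311+G(d,p)//B3LYP-D3(BJ)/def2-SVP in the gas phase.

The last level brings a barrier that comes to 7.0 kcal/mol above the separated molecules, in electronic energy at ωB97X-D/def2-TZVP//B3LYP-D3(BJ)/def2-SVP in the gas phase. Beside it stands a reaction energy that comes to -71.0 kcal/mol between the separate, relaxed molecules of the two sides, in electronic energy at ωB97X-D/def2-TZVP//B3LYP-D3(BJ)/def2-SVP in the gas phase. With B3LYP-D3(BJ)/def2-SVP as the reference, ωB97X-D/def2-TZVP//B3LYP-D3(BJ)/def2-SVP gives a barrier, counted from the separated molecules, that is 3.8 kcal/mol higher, in electronic energy in the gas phase.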